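`C=CC[N+:8](=[CH2:5])[O-:7].C[Se][CH:1]=[CH2:6]>>C=CC[N:8]1[CH2:5][CH2:6][C@H:1]([Se]C)[O:7]1`

`C=CC[N+:8](=[CH2:5])[O-:7].C1CC1[CH:1]=[CH2:6]>>C=CC[N:8]1[CH2:5][CH2:6][C@@H:1](C2CC2)[O:7]1`

The two reactions shown share their class: either one, taken from left to right as drawn, is a 1,3-dipolar cycloaddition of a nitrone to an alkene.

Note to self, same in both: on the left-hand side stands the nitrone `C=CC[N+:8](=[CH2:5])[O-:7]`, with C5 double-bonded to N8, O7 singly bonded to N8, a formal plus on N8, a formal minus on O7, and an allyl group on N8. Its partner in each case is an alkene with C1 double-bonded to C6, where C6 is the bare methylene end and C1 carries the group. On the right-hand side of each stands one molecule, a saturated five-membered ring running N8, C5, C6, C1, O7 and back to N8, with the allyl group on N8 and both formal charges gone. The new bonds are C5-C6 and O7-C1. C5-N8 drops to a single bond, and C6-C1 drops to a single bond. The changed group: the methylseleno member has a methylseleno group on C1, bonded through selenium; the cyclopropyl member has a cyclopropyl group on C1, bonded through one ring carbon. On the left-hand side that group sits directly on C1, an alkene carbon and an atom whose bonds change. On the right-hand side it sits on C1 again, now a ring carbon bonded to O7 and C6.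

Structures are not part of the comparison: reactants and products are those of B3LYP-D3(BJ)/def2-SVP, and so are the harmonic frequencies; which member has the lower, that is the more negative, reaction energy is said only for differences above 1.0 kcal/mol; a reaction energy is, for both members, the difference between the separate, relaxed molecules of the two sides, left-hand side subtracted from right-hand side; the four reaction energies are computed at B3LYP-D3(BJ)/def2-SVP for the gas phase; in the free energies the temperature is 298.15 K and each molecule is an ideal gas at 1 atm; a product that is one molecule has less free motion than the two reactants had, and only the free energy counts that loss of entropy.

Taken in electronic energy, the reaction energy is -33.3 kcal/mol in the methylseleno member's case and -31.9 kcal/mol in the cyclopropyl member's: a difference of 1.4 kcal/mol, and the methylseleno member lies lower.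

The reaction energies in free energy are -16.1 kcal/mol (the methylseleno member) and -14.5 kcal/mol (the cyclopropyl member), so that the methylseleno member lies 1.6 kcal/mol lower.

On paper, the cyclopropyl member's reaction forwards and the methylseleno member's backwards add up to an exchange, whose energy is the cyclopropyl member's reaction energy less the methylseleno member's.

The step from electronic energy to free energy changes the reaction energy of the methylseleno member by +17.2 kcal/mol and that of the cyclopropyl member by +17.4 kcal/mol: the difference goes from +1.4 kcal/mol to +1.6 kcal/mol, a change of 0.2 kcal/mol.

In this class, where 286 pairs of 353 reactions are counted, a pair's difference changes by a median of 0.5 kcal/mol, against 17.5 kcal/mol for a reaction energy alone, both as sizes; in eight pairs out of ten the change is 1.0 kcal/mol or less; for the 195 pairs that can be ranked in electronic energy, the ranking in free energy is the same in 174, reversed in none and too close to call in 21; this pair was itself counted.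

On a further pair from this class, carry the difference in electronic energy over unchanged; eight times out of ten the difference in free energy lies within 1.0 kcal/mol of that; the ranking is kept in 174 of 195 ranked pairs; one reaction energy alone shifts by 17.5 kcal/mol in the median, at least double the 0.5 kcal/mol of a difference; the accuracy of the harmonic treatment is not what these counts test.

This pair's own difference changes by 0.2 kcal/mol between the two settings, within the rule's 1.0 kcal/mol; in electronic energy as in free energy, the lower reaction energy belongs to the methylseleno member.

How often such an estimate holds was counted on some computed cases of the class; for further cases it may hold less often.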